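`[Pd+:3]([c:1]1c(C)ccc(-c2c(nc(nn2)N)N)c1)(<-[P:5](c1ccccc1-c1ccccc1)(C(C)(C)C)C(C)(C)C)<-[OH:6][B-:2]1(OCCO1)[c:4]1ccc(cc1)F`

Both sides of this step keep the same frame: Pd3 holds the aryl carbon C1, whose ring carries a methyl group and a diaminotriazinyl group, Pd3 holds P5 and the hydroxyl oxygen O6, and B2 stays inside its glycol ring and on O6. Here is the step, start to end: `[Pd+:3]([c:1]1c(C)ccc(-c2c(nc(nn2)N)N)c1)(<-[P:5](c1ccccc1-c1ccccc1)(C(C)(C)C)C(C)(C)C)<-[OH:6][B-:2]1(OCCO1)[c:4]1ccc(cc1)F>>[Pd:3]([c:1]1cc(ccc1C)-c1nnc(nc1N)N)(<-[P:5](c1ccccc1-c1ccccc1)(C(C)(C)C)C(C)(C)C)(<-[OH:6][B:2]1OCCO1)[c:4]1ccc(F)cc1`. As drawn, the step is a transmetalation from a bound boronate. In the start Pd3 carries a formal positive charge and B2 a formal negative charge, with the fluorophenyl group drawn on B2 beside O6 and the ring oxygens. In the end both atoms are drawn neutral, and only oxygens surround B2. P5 belongs to biphenylyl di-tert-butylphosphine. The drawing leaves it out, but C4 bridges B2 and Pd3 from the start. The source of the energies and structures is OrbMol v2, which is a neural network potential.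

The forecaster saw a cationic palladium center with a square arrangement of groups, where the hydroxyl oxygen tethered the anionic boronate to the metal and the aryl carbon already touched it, and judged that little reorganization was needed. The step looked to the forecaster like a slide of the fluorophenyl carbon from boron to palladium through a ring of Pd3, O6, B2 and C4. An electron-rich boronate seemed a good aryl donor and an electrophilic cationic metal a good acceptor, while the fluorine para to boron seemed to change this very little. The forecaster therefore placed the barrier at a moderate level, counting mainly the cost of stretching C4-B2 as boron began to planarize, with a little extra from the pressure of the tert-butyl groups. At the transition state the forecaster pictured C4 bridging both centers, with the metal bond still well short of finished and the boron bond clearly stretched. Loss of charge separation and the return of oxygen donation into boron spoke for the product, the forecaster reasoned. Against that stood a weaker donor O6 opposite a strongly donating aryl group and the ion pairing already enjoyed in the start, and the forecaster settled on moderate exothermicity.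

Now the calculated path. C4 leaves B2 for Pd3. In the form it leaves Pd3-C4 is 2.37 Å, at the transition state 2.14 Å, in the form it reaches 2.02 Å. C4-B2 is 1.64 Å in the form it leaves and 1.97 Å at the saddle point. Around Pd3, C4 faces P5 and O6 faces C1 in the transition structure. B2-O6 goes from 1.55 Å in the form it leaves to 1.46 Å at the saddle and to 1.38 Å in the form it reaches. The angle Pd3-C4-B2 is 85° in the form it leaves and 77° in the transition structure. In the form it leaves the angle C1-Pd3-O6 is 168°, at the saddle point 163°, in the form it reaches 165°. Pd3-C1 keeps the value 2.00 Å from start to end. The potential stands in for ωB97M-V in def2-TZVPD. Pd3-O6 is 2.12 Å in the form it leaves and 2.17 Å in the transition state. Barriers start from the starting form, as gas-phase electronic energy, except where stated. The step costs a 9.3 kcal/mol barrier in electronic energy. The path started from one starting conformer. The calculation also gives 8.2 kcal/mol as the free energy of activation at 298 K (low modes treated after Grimme). The second minimum sits 6.1 kcal/mol below the first in electronic energy. In free energy at 298 K the end lies at -8.6 kcal/mol against the start. That leaves a return barrier of 15.4 kcal/mol in electronic energy.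

Here is how the forecast fared. For the barrier in electronic energy the guess came to 10.0 kcal/mol, 0.7 kcal/mol too high. The guess of -11.0 kcal/mol for the end minus the start in electronic energy came out 4.9 kcal/mol too low. The guess for the forming bond at the transition state, 2.30 Å, lay 0.16 Å too long. On the breaking bond at the saddle point the forecaster gave 1.86 Å, which is 0.11 Å too short. No further arrangement of the groups round palladium was computed.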